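`N#CC[N:7]=[N+:5]=[N-:8].C/[CH:1]=[CH:2]/C1CCCC1`

Take the five atoms N7, N5, N8, C2 and C1 in `N#CC[N:7]=[N+:5]=[N-:8].C/[CH:1]=[CH:2]/C1CCCC1>>C[C@@H:1]1[N:7](CC#N)[N:5]=[N:8][C@H:2]1C1CCCC1`: at the saddle point of this step they form a ring. Which atoms are these? N7, N5 and N8 are the three nitrogens of the azide, and N7 carries the cyanomethyl group. C1 and C2 are the two alkene carbons: C1 carries the methyl group, and C2 carries the cyclopentyl ring. The step drawn here, read from left to right, is a 1,3-dipolar cycloaddition of an azide to an alkene.

Now read the drawing bond by bond, as you would at the board. N7-C1 forms. N8-C2 forms. N7-N5 drops to a single bond, and C1-C2 drops to a single bond. Between N5 and N8 you see a double bond on both sides of the arrow.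

What is still open? How high does the saddle point stand above the two separated molecules, and how far does that number differ from level to level? The saddle point and the minima on both sides were optimised at B3LYP-D3(BJ)/def2-SVP, and every other level you meet in this case is a single point on those structures. One line on the energies before any number: the setting, unless another is named: electronic energy, B3LYP-D3(BJ)/def2-SVP, the gas phase, with a barrier measured from the separated molecules.

So, how high is the saddle point? The level of the optimisation gives a 12.2 kcal/mol barrier above the separated molecules, in electronic energy at B3LYP-D3(BJ)/def2-SVP in the gas phase. What do the single points give? The first comes to a 21.5 kcal/mol barrier above the separated molecules, in electronic energy at M06-2X/def2-TZVP//B3LYP-D3(BJ)/def2-SVP in the gas phase. The second comes to a 16.1 kcal/mol barrier above the separated molecules, in electronic energy at PBE0-D3(BJ)/def2-TZVP//B3LYP-D3(BJ)/def2-SVP in the gas phase.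

Now take the step from end to end, with the levels in the same order. The level of the optimisation gives a reaction energy that comes to -33.7 kcal/mol between the separate, relaxed molecules of the two sides, in electronic energy at B3LYP-D3(BJ)/def2-SVP in the gas phase. The first single point gives a reaction energy that comes to -32.7 kcal/mol between the separate, relaxed molecules of the two sides, in electronic energy at M06-2X/def2-TZVP//B3LYP-D3(BJ)/def2-SVP in the gas phase. The second gives a reaction energy that comes to -35.4 kcal/mol between the separate, relaxed molecules of the two sides, in electronic energy at PBE0-D3(BJ)/def2-TZVP//B3LYP-D3(BJ)/def2-SVP in the gas phase.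

Back to the barrier, then, and you can ask how large each shift is. Set against B3LYP-D3(BJ)/def2-SVP, M06-2X/def2-TZVP//B3LYP-D3(BJ)/def2-SVP raises the barrier, counted from the separated molecules, by 9.3 kcal/mol; both barriers are in electronic energy in the gas phase. For the second single point, set against B3LYP-D3(BJ)/def2-SVP, PBE0-D3(BJ)/def2-TZVP//B3LYP-D3(BJ)/def2-SVP raises the barrier, counted from the separated molecules, by 3.9 kcal/mol; both barriers are in electronic energy in the gas phase.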